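`CC[C:5]#[N+:2][O-:4].C[C:7]#[CH:9]>>CC[c:5]1[n:2][o:4][c:7](C)[cH:9]1`

`CC[C:5]#[N+:2][O-:4].COC[C:7]#[CH:9]>>CC[c:5]1[n:2][o:4][c:7](COC)[cH:9]1`

Taken from left to right as drawn, the one reaction is a 1,3-dipolar cycloaddition of a nitrile oxide to an alkyne and so is the other.

Shared by both: the methyl member and the methoxymethyl member have the same molecule on the left, the nitrile oxide with an ethyl group on C5. In it C5 is triple-bonded to N2 and N2 is singly bonded to O4; N2 carries the formal plus charge, O4 the formal minus charge. Next to it on the left of each member stands the alkyne, C7 triple-bonded to C9. On the right of each stands one molecule: a five-membered ring running C5, N2, O4, C7, C9 and back to C5. Two bonds are new on the right: C5-C9 forms and O4-C7 forms. No connection between atoms is gone. The two triple bonds are gone, though: as drawn, C5-N2 and C9-C7 are each double on the right. The formal charges on N2 and O4 are gone as well. Now the one thing that differs between the members: the group on C7, a methyl group in the methyl member and a methoxymethyl group in the methoxymethyl member. On both sides that group sits directly on C7, an atom whose bonds change.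

The same structures, optimised at B3LYP-D3(BJ)/def2-SVP, are used for both kinds of energy, and the harmonic frequencies come from that level; reaction energies are ranked with their signs, the more negative being the lower, and not ranked at 1.0 kcal/mol or less apart; a reaction energy is, for both members, the difference between the separate, relaxed molecules of the two sides, left-hand side subtracted from right-hand side; only the kind of energy changes; level and medium stay B3LYP-D3(BJ)/def2-SVP and the gas phase; each free energy is that of ideal gases at 1 atm and 298.15 K; two molecules end as one in both reactions: translation and rotation are given up for vibration, a loss of entropy that the free energy counts and the electronic energy does not.

In electronic energy, -81.6 kcal/mol is computed as the reaction energy of the methyl member, -82.8 kcal/mol as that of the methoxymethyl member: the methoxymethyl member is lower in reaction energy by 1.2 kcal/mol.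

In free energy the reaction energy of the methyl member is -64.7 kcal/mol and that of the methoxymethyl member -65.0 kcal/mol: a difference of 0.3 kcal/mol, too close to call.

The difference, the methoxymethyl member's reaction energy less the methyl member's, is what a formal exchange would cost or give: the methoxymethyl member's reaction forwards together with the methyl member's backwards.

From electronic energy to free energy, +16.9 kcal/mol is the shift of the methyl member's reaction energy and +17.8 kcal/mol that of the methoxymethyl member's; the difference reads -1.2 kcal/mol in electronic energy and -0.3 kcal/mol in free energy and so changes by 0.9 kcal/mol.

From 82 reactions of this class 101 pairs were formed and counted: the median shift of a reaction energy is 17.8 kcal/mol in size, the median change of a difference 0.8 kcal/mol; eight in ten differences change by 1.6 kcal/mol or less; a lower member can be named in electronic energy in 61 pairs: in free energy the same member is lower in 52, the other in none, and the call is too close in 9; this pair is part of that count.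

In the case of one more pair from this class, the difference in electronic energy serves as the estimate in free energy, to within 1.6 kcal/mol eight times out of ten; in 52 of the 61 ranked pairs the lower member stays the same; for a single reaction energy the median shift is 17.8 kcal/mol, two times the difference's 0.8 kcal/mol or more; agreement between the two settings is counted; the accuracy of the harmonic treatment is a separate matter.

For this pair the rule is off by 0.9 kcal/mol, a miss within the 1.6 kcal/mol that covers eight pairs in ten; the methoxymethyl member lies lower in electronic energy, while in free energy no lower member can be named.

How often such an estimate holds was counted on some computed cases of the class; for further cases it may hold less often.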